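`C/N=[CH:4]\[NH2:3].C=[C:1]=[O:2]`

The bonds at issue are C1-N3, C4-O2, N3-C4 and C1-O2, all read from the reaction as drawn: `C/N=[CH:4]\[NH2:3].C=[C:1]=[O:2]>>C=[C:1]([O:2]/[CH:4]=N\C)[NH2:3]`. In this step, as in every member of its class, a carbon-nitrogen bond forms, a carbon-oxygen bond forms, a carbon-nitrogen bond breaks and a carbon-oxygen double bond becomes a single bond; the members are steps that start from two molecules, all from a public data set and recomputed here. The class takes in which changing bonds share an atom and leaves out all else in a structure; in size the members go up to 10 non-hydrogen atoms. One molecule is the amidine `C/N=[CH:4]\[NH2:3]`, built around a single carbon, C4, which carries one hydrogen and is joined to two nitrogens: by a single bond to N3, an amino nitrogen with two hydrogens, and by a double bond to an unlabelled nitrogen that bears a methyl group. The other molecule is ketene, `C=[C:1]=[O:2]`, a chain of three non-hydrogen atoms in which the central carbon C1 has a double bond to O2 on one side and a double bond to a methylene carbon on the other. C1 carries no hydrogen, and O2 is a terminal atom. At N3, C1-N3 forms and N3-C4 breaks. At O2, C4-O2 forms and C1-O2 drops to a single bond. At the saddle point C1, N3, C4 and O2 form a ring of four atoms. The product `C=[C:1]([NH2:3])[O:2]/[CH:4]=N\C` is an open chain in which O2 links C1 and C4. C1 now bears the amino group on N3, and C4 now bears O2. One level throughout, B3LYP-D3(BJ)/def2-SVP, geometries and harmonic frequencies included; 298.15 K, ideal gases at 1 atm each; in this class two molecules meet at the saddle point; each barrier is taken from the separated molecules. Zero-point energy, thermal enthalpy and entropy all change on the way up; the first two changes, and minus the temperature times the third, make the electronic barrier a free energy of activation. For this step the calculation gives 34.2 kcal/mol in electronic energy and 48.0 kcal/mol in free energy: its correction is +13.8 kcal/mol. +12.4 kcal/mol is the entropy term by itself: where two molecules moved and turned freely, one unit does so at the saddle point, and the rest has become vibration. In the 120 steps counted for this class the median correction is +14.0 kcal/mol, four in five from +11.8 kcal/mol to +15.4 kcal/mol; this step's correction lies inside that range. With only the electronic barrier of a further step in hand: add 14.0 kcal/mol, keep 2.2 kcal/mol as margin; at least four of five counted steps lay inside. Applied here the rule yields 48.2 kcal/mol, the calculation 48.0 kcal/mol; that leaves 0.2 kcal/mol, which is inside the margin.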